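`Clc1ccc([N:6]=[N+:1]=[N-:9])cc1.CO/[CH:4]=[CH:2]/C#N`

Five reacting atoms make up the ring I watch: N6, N1 and N9 of the azide, C4 and C2 of the alkene. I write the step down as drawn: `Clc1ccc([N:6]=[N+:1]=[N-:9])cc1.CO/[CH:4]=[CH:2]/C#N>>CO[C@H:4]1[N:6](c2ccc(Cl)cc2)[N:1]=[N:9][C@@H:2]1C#N`. As drawn, from left to right, this step is a 1,3-dipolar cycloaddition of an azide to an alkene.

I read the structures. N6 carries the chlorophenyl ring. C4 carries the methoxy group, and C2 carries the cyano group. The N6-C4 bond forms. The N9-C2 bond forms. C4-C2 drops to a single bond. N6-N1 drops to a single bond.

Now the questions. How high is the barrier of this saddle point? What happens to that number when I change the kind of energy? What happens to it when I change the level?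

I fix my convention now: here the level is ωB97M-V/def2-TZVP//B3LYP-D3(BJ)/def2-SVP in the gas phase, energies are told in electronic energy and a barrier is measured from the separated molecules, save where something else is named. The calculation gives a barrier of 21.7 kcal/mol in electronic energy above the separated molecules at ωB97M-V/def2-TZVP//B3LYP-D3(BJ)/def2-SVP in the gas phase.

I keep the saddle point and change the kind of energy, one term at a time. Zero-point energy is my next stop, and there I write down a barrier of 22.3 kcal/mol in electronic energy with zero-point energy above the separated molecules at ωB97M-V/def2-TZVP//B3LYP-D3(BJ)/def2-SVP in the gas phase. Enthalpy comes next, with a barrier of 21.9 kcal/mol in enthalpy above the separated molecules at ωB97M-V/def2-TZVP//B3LYP-D3(BJ)/def2-SVP in the gas phase.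

The free energy of activation is the gap in free energy between the saddle point and the starting molecules, the quantity that enters the rate constant of transition-state theory. I begin with the harmonic treatment, which brings a barrier of 34.6 kcal/mol in free energy (harmonic, 1 atm) above the separated molecules at ωB97M-V/def2-TZVP//B3LYP-D3(BJ)/def2-SVP in the gas phase. I try the same switch on the level of the geometry. Going from electronic energy to free energy (harmonic, 1 atm) at B3LYP-D3(BJ)/def2-SVP in the gas phase raises the barrier, counted from the separated molecules, by 12.9 kcal/mol.

Next I change the treatment of the low modes. I note a barrier of 35.9 kcal/mol in free energy (low modes after Grimme, 1 atm) above the separated molecules at ωB97M-V/def2-TZVP//B3LYP-D3(BJ)/def2-SVP in the gas phase.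

The standard state is my final switch. The harmonic treatment now gives a barrier of 32.7 kcal/mol in free energy (harmonic, 1 M) above the separated molecules at ωB97M-V/def2-TZVP//B3LYP-D3(BJ)/def2-SVP in the gas phase. The treatment of low modes gives a barrier of 34.0 kcal/mol in free energy (low modes after Grimme, 1 M) above the separated molecules at ωB97M-V/def2-TZVP//B3LYP-D3(BJ)/def2-SVP in the gas phase.

I hold the structures still and change only the level. One set of structures, the saddle point and the minima on both sides as optimised at B3LYP-D3(BJ)/def2-SVP, gives a barrier in electronic energy above the separated molecules in the gas phase of 15.7 kcal/mol at B3LYP-D3(BJ)/def2-SVP, 20.0 kcal/mol at B3LYP-D3(BJ)/def2-TZVP, 19.1 kcal/mol at M06-2X/6-31G(d), 19.6 kcal/mol at ωB97X-D/def2-SVP and 21.7 kcal/mol at ωB97M-V/def2-TZVP.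

I compare each one with the level of the geometry, in turn. Going from B3LYP-D3(BJ)/def2-SVP to B3LYP-D3(BJ)/def2-TZVP//B3LYP-D3(BJ)/def2-SVP, in electronic energy in the gas phase, raises the barrier, counted from the separated molecules, by 4.3 kcal/mol. Going from B3LYP-D3(BJ)/def2-SVP to M06-2X/6-31G(d)//B3LYP-D3(BJ)/def2-SVP, in electronic energy in the gas phase, raises the barrier, counted from the separated molecules, by 3.4 kcal/mol. Going from B3LYP-D3(BJ)/def2-SVP to ωB97X-D/def2-SVP//B3LYP-D3(BJ)/def2-SVP, in electronic energy in the gas phase, raises the barrier, counted from the separated molecules, by 3.9 kcal/mol.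

Where does the step lead? The path shows a reaction energy of -10.1 kcal/mol in electronic energy between the minima at the two ends of the path at B3LYP-D3(BJ)/def2-SVP in the gas phase. The step ends with a reaction energy of -16.7 kcal/mol in electronic energy between the minima at the two ends of the path at ωB97M-V/def2-TZVP//B3LYP-D3(BJ)/def2-SVP in the gas phase.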